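Let us start with the groups that sit on the ring atoms of this reaction: `C=[C:9]1[O:7][C:8](=O)[C@:6]1(C)c1ccccn1>>C=[C:9]=[O:7].C[C:6](c1ccccn1)=[C:8]=O`. The step drawn here, read from left to right, is a [2+2] cycloreversion of a 4-alkylidene beta-lactone to two ketenes.

What do you see on the left? You see one molecule with a ring of four atoms. Going around it you meet C6, C9, O7 and C8, and C8 is bonded back to C6. C6 carries a methyl group and a pyridine ring, attached through the ring carbon next to the pyridine nitrogen. With C8 and C9 as its other two neighbours, C6 is a quaternary carbon and a stereocentre as drawn. C8 carries a carbonyl oxygen outside the ring and is the carbonyl carbon of the ring ester. O7 is the ring oxygen, bonded to both C8 and C9. C9 carries a methylene end, attached by a carbon-carbon double bond outside the ring.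

Which bonds change? Go around the ring again. Two ring bonds break, the two that share no atom: C6-C9 and C8-O7. The other two ring bonds stay, and each of them gains an order: C6-C8 rises to a double bond, and O7-C9 rises to a double bond. And the substituents? None of the bonds to the methyl group or within the pyridine ring changes.

What stands on the right? The new double bonds leave C9 bearing the methylene end and O7, and C6 bearing the methyl group, the pyridine ring and C8, which keeps its carbonyl oxygen: these are the two ketenes, `C=C=O` and `C[C:6](=[C:8]=O)c1ccccn1`, and C6 is a stereocentre no longer.

Counted from the reactant at its lowest located minimum: electronic energies, gas phase, geometries from B3LYP-D3(BJ)/def2-SVP throughout. At B3LYP-D3(BJ)/def2-SVP this step's barrier is 48.2 kcal/mol, at B3LYP-D3(BJ)/def2-TZVP 44.5 kcal/mol: a move by -3.7 kcal/mol. Eight of ten of the 42 steps of its class computed alike show a move between -4.5 kcal/mol and -3.4 kcal/mol, with a median of -4.1 kcal/mol: this step lies inside that span. Add the class's median to a barrier at B3LYP-D3(BJ)/def2-SVP: in eight of ten or more of these steps the sum lay within 0.7 kcal/mol of the barrier at B3LYP-D3(BJ)/def2-TZVP; on a next step of the class allow for as much. For this step the sum is 44.1 kcal/mol and the barrier at B3LYP-D3(BJ)/def2-TZVP 44.5 kcal/mol: 0.4 kcal/mol apart, within the allowance; with nothing added the two barriers lie 3.7 kcal/mol apart; this step is itself among the 42 steps counted.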